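Start from the frontier orbitals of the two molecules. Partner A is `C[C:8]1=[CH:5][CH2:9][CH2:10][CH:4]=[C:12]1c1cccnc1`, which bears H9, C4, C5, C8, C9, C10, C12 and H10, and partner B is `[CH:6]#[CH:7]`, which bears C6 and C7. The calculation places the HOMO of partner A at -5.9 eV at B3LYP-D3(BJ)/def2-SVP and the LUMO of partner A at -1.1 eV at B3LYP-D3(BJ)/def2-SVP. Beside them stand the HOMO of partner B at -8.0 eV at B3LYP-D3(BJ)/def2-SVP and the LUMO of partner B at 1.0 eV at B3LYP-D3(BJ)/def2-SVP. Which pairing of a filled with an empty orbital lies closer? The gap from the HOMO of partner A to the LUMO of partner B at B3LYP-D3(BJ)/def2-SVP, 6.8 eV, and the gap from the HOMO of partner B to the LUMO of partner A at B3LYP-D3(BJ)/def2-SVP, 6.9 eV, are about the same.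

What has to happen between these two molecules? The reaction as drawn is `C[C:8]1=[CH:5][CH2:9][CH2:10][CH:4]=[C:12]1c1cccnc1.[CH:6]#[CH:7]>>C[c:8]1[cH:5][cH:9][cH:10][cH:4][c:12]1-c1cccnc1.[CH2:6]=[CH2:7]`. The step drawn here, read from left to right, is a transfer of two hydrogens from a cyclohexadiene to an alkyne, drawn as one step.

Which bonds are involved? The six-membered ring of partner A holds the double bonds C8=C5 and C4=C12, with the neighbouring ring carbons C9 and C10 between them. C8 carries the methyl group and C12 carries the pyridine ring. H9 must leave C9 and bond to C6, and H10 must leave C10 and bond to C7. Two bonds form and two break. The product ring is drawn as a benzene ring, and C6-C7 is drawn as a double bond in the product.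

How far have the hydrogens moved at the saddle point? The two bonds that break start with an H9-C9 distance of 1.11 Å at the reactant end of the path and a C10-H10 distance of 1.10 Å. The saddle point has lengths of 1.51 Å for H9-C6 and 1.52 Å for H10-C7 and 1.25 Å for H9-C9 and 1.25 Å for C10-H10 at the transition state. The two bonds that form end with an H9-C6 distance of 1.09 Å at the product end of the path and an H10-C7 distance of 1.09 Å.

Where does that place the saddle point between the two ends? For this question, by bond order is meant the Wiberg bond order in the IAO basis, by charge the IAO charge, at B3LYP-D3(BJ)/def2-SVP. The four forming and breaking bonds have made 34% of their change in bond order on average at the transition state. At the transition state, H9-C6, H10-C7, H9-C9 and C10-H10 are about equally far along, and the saddle point is early.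

Do the bonds change as pairs, and in how many stages? Along the path C10-H10 and H9-C9 change together, and along the path H10-C7 and H9-C6 change together. Along the path the bonds change in one stage.

Which partner gives electrons? Partner A has given up 0.11 e of charge at the transition state, and partner B has taken up 0.11 e of charge at the transition state.

How high is the barrier? For the energies, the setting, unless another is named: free energy (low modes after Grimme, 1 M), ωB97M-V/def2-TZVP//B3LYP-D3(BJ)/def2-SVP, the gas phase, with a barrier measured from the complex of the two partners. The calculation arrives at a 35.3 kcal/mol barrier above the complex of the two partners, in free energy (low modes after Grimme, 1 M) at ωB97M-V/def2-TZVP//B3LYP-D3(BJ)/def2-SVP in the gas phase.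

What does it cost to bend each partner into shape? The 24.2 kcal/mol of electronic energy to distort partner A, the 13.7 kcal/mol of electronic energy to distort partner B and the electronic interaction energy of -14.4 kcal/mol between them add up to the barrier of 23.5 kcal/mol in electronic energy above the separated molecules at B3LYP-D3(BJ)/def2-SVP in the gas phase.

Where does the step end? The path closes with a reaction energy that comes to -49.3 kcal/mol between the minima at the two ends of the path, in free energy (low modes after Grimme, 1 M) at ωB97M-V/def2-TZVP//B3LYP-D3(BJ)/def2-SVP in the gas phase.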